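Looking at `CCC(C)(C)[C:5]#[CH:3].C[S:1][OH:2]>>CCC(C)(C)[C:5](=[CH2:3])[S@:1](C)=[O:2]`, which bonds change in this step, and what margin do I keep on a further step like it?

C3-H2 and C5-S1 have to be made, and O2-H2 has to be broken. As drawn, from left to right, this step is a syn addition of a sulfenic acid to an alkyne over five centres, giving the vinyl sulfoxide. On the left stands the alkyne `[CH:3]#[C:5]C(C)(C)CC`, whose triple bond joins C3 and C5. C3 bears one hydrogen at the end of the chain, and C5 is bonded to a carbon that carries two methyl groups and an ethyl group. Its partner is the sulfenic acid `C[S:1][OH:2]`, in which S1 is bonded to a methyl group and to O2, and O2 bears H2. On the right stands a single molecule, the vinyl sulfoxide `[CH2:3]=[C:5]([S@:1](C)=[O:2])C(C)(C)CC`. H2 leaves O2 and passes to C3, which is now a methylene end with two hydrogens. C3-C5 is drawn as a double bond on this side. C5 has three neighbours here: C3, S1 and the carbon with the methyl and ethyl groups. S1 has three neighbours as well, namely C5, its methyl group and O2, which is drawn doubly bonded to it, and S1 is drawn as a stereocentre with one defined configuration.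

Reaction energies are differences between the separate, relaxed molecules of the two sides; the energies are electronic, in the gas phase; the geometries come from B3LYP-D3(BJ)/def2-SVP and stay the same at both levels. This step's reaction energy reads -24.9 kcal/mol at B3LYP-D3(BJ)/def2-SVP and -29.6 kcal/mol at B3LYP-D3(BJ)/def2-TZVP; the shift is -4.7 kcal/mol. Over 289 counted steps of this class, the shift has its median at -5.9 kcal/mol; -6.6 kcal/mol to -4.5 kcal/mol holds eight of ten; this step is among those counted and lies inside that span. With a further step of this class in hand, the estimate of the reaction energy at B3LYP-D3(BJ)/def2-TZVP is the value at B3LYP-D3(BJ)/def2-SVP less 5.9 kcal/mol, with a margin of 1.4 kcal/mol, as far as that span reaches from the median; such a margin covers the move from one level to the other and says nothing of the error left at the second. On this step: -24.9 kcal/mol less 5.9 kcal/mol gives -30.8 kcal/mol; the calculation at B3LYP-D3(BJ)/def2-TZVP has -29.6 kcal/mol; the two values lie 1.2 kcal/mol apart, inside the margin.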